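Let us draw the reaction for the methoxymethyl member and look at what sits around the reacting atoms: `C=C/[CH:6]=[N+:4](\C)[CH2-:5].COC[C:8]#[CH:7]>>C=C[C@@H:6]1[N:4](C)[CH2:5][C:8](COC)=[CH:7]1`. One reactant is `C=C/[CH:6]=[N+:4](\C)[CH2-:5]`, the partner common to all four members. C6 carries a vinyl group and is double-bonded to N4. N4 bears a methyl group and a positive formal charge, and it also holds C5, a methylene carbon with a negative formal charge. The other reactant is the terminal alkyne `COC[C:8]#[CH:7]`. C7 carries a hydrogen, and C8 carries the group that varies.

What has to happen can be read from the two drawings. C6-C7 forms and C5-C8 forms, so two bonds form and no drawn bond breaks. The reacting atoms make a ring of five atoms at the transition state. The product `C=C[C@H:6]1[CH:7]=[C:8](COC)[CH2:5][N:4]1C` has a five-membered ring of C5, N4, C6, C7 and C8, with the vinyl group still on C6 and the methoxymethyl group on C8. In that drawing C6-N4 drops to a single bond, and C7-C8 drops to a double bond.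

Now the four groups on C8, in the order we will carry them. The methoxymethyl group of `[CH:7]#[C:8]COC` joins C8 through a methylene carbon, and its oxygen sits one carbon away from C8. The cyclopropyl group of `[CH:7]#[C:8]C1CC1` joins C8 through a carbon of a three-membered ring. In `[CH:7]#[C:8]SC` the methylthio group puts a sulfur atom directly on C8. The ethyl group of `[CH:7]#[C:8]CC` joins C8 through a methylene carbon and ends in a methyl group. Sorting by the atom bonded to C8, we get two groups on the board: sulfur in the methylthio member, carbon in the other three. Among those three, the methoxymethyl member alone holds a heteroatom, and the cyclopropyl member alone carries a ring in its group. In every member C8 is one end of the forming bond C5-C8, and it is bonded to C7. The vinyl group on C6 and the methyl group on N4 stay the same throughout.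

What should the group do to the barrier? Here we turn to a forecast drawn from the structures alone. The forecaster pictured the partner with C5 as the one giving electron density to the alkyne. It reasoned that the barrier would depend mostly on how well the group on C8 accepts that density. The forecaster argued that sulfur would accept density into low-lying empty orbitals and would stabilise the charge at the carbon it sits on, so the methylthio member should have the lowest barrier. The forecaster judged that the oxygen of the methoxymethyl group would pull inductively through one carbon, but that it should still withdraw density relative to a plain alkyl chain, so this member should come next. The ethyl group was expected to leave the alkyne close to its unsubstituted state, with a middle-to-high barrier. The forecaster thought that the cyclopropyl group would conjugate with the alkyne as a donor and would work against the partner that gives density. It also expected that part of this conjugation would be lost at the transition state, so the cyclopropyl member should have the highest barrier.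

Time to put energies on the board, and they need a convention. The setting, unless another is named: electronic energy, ωB97M-V/def2-TZVP//B3LYP-D3(BJ)/def2-SVP, the gas phase; a barrier is measured from the separated molecules. Concerning the four barriers, the blind forecast that the barriers would rise in the order the methylthio member, the methoxymethyl member, the ethyl member and the cyclopropyl member holds as far as the calculation tells them apart: in rising order of the barrier in electronic energy above the separated molecules at ωB97M-V/def2-TZVP//B3LYP-D3(BJ)/def2-SVP in the gas phase: the methylthio member, -3.6 kcal/mol; the methoxymethyl member, -1.5 kcal/mol; the cyclopropyl member, 1.4 kcal/mol, and the ethyl member, 1.4 kcal/mol, about the same. Across the four, the calculation finds a range of 5.0 kcal/mol between the lowest and the highest value of the barrier in electronic energy above the separated molecules at ωB97M-V/def2-TZVP//B3LYP-D3(BJ)/def2-SVP in the gas phase in the series. Beside it stands a range of 5.1 kcal/mol between the lowest and the highest value of the barrier in electronic energy above the separated molecules at B3LYP-D3(BJ)/def2-SVP in the gas phase in the series.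

Which other quantity moves from member to member along with the barrier? We take one quantity at a time, beginning with the whole reaction. In rising order of the reaction energy in electronic energy between the separate, relaxed molecules of the two sides at ωB97M-V/def2-TZVP//B3LYP-D3(BJ)/def2-SVP in the gas phase: the methylthio member, -85.9 kcal/mol; the methoxymethyl member, -84.4 kcal/mol; the cyclopropyl member, -82.8 kcal/mol, and the ethyl member, -82.8 kcal/mol, about the same. Does the reaction energy go along with the barrier here?

Among the four members, in every pair that differs in both, the lower barrier in electronic energy above the separated molecules at ωB97M-V/def2-TZVP//B3LYP-D3(BJ)/def2-SVP in the gas phase goes with the lower reaction energy between the separate, relaxed molecules of the two sides.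

Now we look inside the transition states. For these we need one word on what the numbers mean: the bond orders are of Wiberg's kind, in the IAO basis and the charges are IAO charges, at B3LYP-D3(BJ)/def2-SVP. The transition state is early in all four members. How far have the two forming bonds come? On average the two forming bonds stand at 18% of their change in bond order at the transition state of the methylthio member, and on average the two forming bonds stand at 19% of their change in bond order at the transition state of the methoxymethyl member. On average the two forming bonds stand at 22% of their change in bond order at the transition state of the cyclopropyl member, and on average the two forming bonds stand at 21% of their change in bond order at the transition state of the ethyl member.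

Distances are what we can sketch on the board, so we take each member's pair of forming bonds in turn. C6-C7 at the transition state of the methylthio member, 2.43 Å, is shorter than C5-C8, 2.49 Å. C6-C7 at the transition state of the methoxymethyl member, 2.45 Å, and C5-C8, 2.43 Å, are about the same. For the two remaining groups, C5-C8 at the transition state of the cyclopropyl member, 2.40 Å, is shorter than C6-C7, 2.44 Å, and C5-C8 at the transition state of the ethyl member, 2.39 Å, is shorter than C6-C7, 2.46 Å. Does the C5-C8 distance at the transition state go along with the barrier?

Among the four members, in every pair that differs in both, the lower barrier in electronic energy above the separated molecules at ωB97M-V/def2-TZVP//B3LYP-D3(BJ)/def2-SVP in the gas phase goes with the longer C5-C8 distance at the transition state; in one further pair the barrier differs though that distance does not.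

Charges come next. For the atom that bears the group, we write down C8 with a charge of -0.24 e at the transition state of the methylthio member and C8 with a charge of -0.09 e at the transition state of the methoxymethyl member. Beside them stand C8 with a charge of -0.07 e at the transition state of the cyclopropyl member and C8 with a charge of -0.06 e at the transition state of the ethyl member. Does the charge on C8 go along with the barrier?

Among the four members, in every pair that differs in both, the lower barrier in electronic energy above the separated molecules at ωB97M-V/def2-TZVP//B3LYP-D3(BJ)/def2-SVP in the gas phase goes with the more negative charge on C8 at the transition state; in one further pair the barrier differs though that charge does not.

Next, how evenly the two new bonds change. C5-C8 and C6-C7 are about equally far along at the transition state of the methoxymethyl member, and at the transition state of the cyclopropyl member, C5-C8 and C6-C7 are about equally far along. At the transition state of the ethyl member, C5-C8 and C6-C7 are about equally far along, and at the transition state of the methylthio member, C6-C7 and C5-C8 are about equally far along. As one number per member, we write a synchronicity of 0.97 at the transition state of the methylthio member and a synchronicity of 0.96 at the transition state of the methoxymethyl member. The board closes with a synchronicity of 0.95 at the transition state of the cyclopropyl member and a synchronicity of 0.93 at the transition state of the ethyl member.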